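In `CC(=O)[C:6]#[N+:4][O-:2]` the carbon C6 carries an acetyl group on one side and is triply bonded to N4 on the other; N4 bears a formal positive charge and O2, at the end of the chain, a formal negative one. In `CCOC(=O)[C:9]#[CH:7]` the triple bond runs between C7, which carries only a hydrogen, and C9, which carries the ethyl ester group. The product `CCOC(=O)[c:9]1[o:2][n:4][c:6](C(C)=O)[cH:7]1` is a five-membered heterocycle in which O2, N4, C6, C7 and C9 follow one another, with the acetyl group still on C6 and the ester group still on C9. Two bonds therefore form: C6-C7 is a new bond between the acetyl-bearing carbon and the unsubstituted alkyne end, and O2-C9 is a new bond between the oxide oxygen and the ester-bearing carbon. As drawn, the triple bonds of the two starting molecules are gone from the product. At the saddle point the reacting atoms form a ring of five atoms.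

The saddle point and the minima on both sides were optimised at B3LYP-D3(BJ)/def2-SVP in the gas phase, and every other level enters as a single point on those structures. How high is the barrier of this step, and by how much does the number differ with the level that is asked? For the energies, what follows is electronic energy at B3LYP-D3(BJ)/def2-SVP in the gas phase wherever nothing else is named, with each barrier counted from the separated molecules.

The shifts come before the barriers. Within the geometry's own level one term can be taken apart: at B3LYP-D3(BJ)/def2-SVP, in electronic energy, the D3(BJ) dispersion term lowers the barrier, counted from the separated molecules, by 5.3 kcal/mol. Next come the three levels with the other basis set, one after another. For the Minnesota level, in electronic energy in the gas phase, the change from B3LYP-D3(BJ)/def2-SVP to M06-2X/def2-TZVP//B3LYP-D3(BJ)/def2-SVP raises the barrier, counted from the separated molecules, by 6.9 kcal/mol. For the second of the three, in electronic energy in the gas phase, the change from B3LYP-D3(BJ)/def2-SVP to ωB97M-V/def2-TZVP//B3LYP-D3(BJ)/def2-SVP raises the barrier, counted from the separated molecules, by 5.2 kcal/mol. For the third, in electronic energy in the gas phase, the change from B3LYP-D3(BJ)/def2-SVP to ωB97X-D/def2-TZVP//B3LYP-D3(BJ)/def2-SVP raises the barrier, counted from the separated molecules, by 6.8 kcal/mol.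

What, then, are the barriers themselves? Listed level by level, on the geometries optimised at B3LYP-D3(BJ)/def2-SVP, the saddle point's and those of the minima on both sides, the barrier in electronic energy above the separated molecules in the gas phase comes to 3.9 kcal/mol at B3LYP-D3(BJ)/def2-SVP, 9.1 kcal/mol at B3LYP/def2-SVP, 10.8 kcal/mol at M06-2X/def2-TZVP, 9.0 kcal/mol at ωB97M-V/def2-TZVP and 10.7 kcal/mol at ωB97X-D/def2-TZVP.

One question is left: what does each level give for the energy between the two sides of the step? The optimisation level yields a reaction energy of -86.9 kcal/mol in electronic energy between the separate, relaxed molecules of the two sides at B3LYP-D3(BJ)/def2-SVP in the gas phase. With the dispersion term left out, the calculation has a reaction energy of -81.6 kcal/mol in electronic energy between the separate, relaxed molecules of the two sides at B3LYP/def2-SVP//B3LYP-D3(BJ)/def2-SVP in the gas phase. The single points then supply a reaction energy of -87.2 kcal/mol in electronic energy between the separate, relaxed molecules of the two sides at M06-2X/def2-TZVP//B3LYP-D3(BJ)/def2-SVP in the gas phase. Beside it stands a reaction energy of -90.9 kcal/mol in electronic energy between the separate, relaxed molecules of the two sides at ωB97M-V/def2-TZVP//B3LYP-D3(BJ)/def2-SVP in the gas phase. The remaining single point has a reaction energy of -87.5 kcal/mol in electronic energy between the separate, relaxed molecules of the two sides at ωB97X-D/def2-TZVP//B3LYP-D3(BJ)/def2-SVP in the gas phase.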